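`O=C1CC[N+:3](=[CH2:5])[N-:8]1.C[C:1]#[C:9]c1cccc(F)c1`

What does the exchange of the 3-fluorophenyl group on C9 of the alkyne for a pentafluorophenyl group do to the barrier, the transition state and the reaction energy of this addition?

Both reactions share the same cyclic partner, `C=[N+]1CCC(=O)[N-]1`, the same methyl group on C1 and the same bond changes. For the 3-fluorophenyl member the reaction is drawn as `O=C1CC[N+:3](=[CH2:5])[N-:8]1.C[C:1]#[C:9]c1cccc(F)c1>>C[C:1]1=[C:9](c2cccc(F)c2)[CH2:5][N:3]2CCC(=O)[N:8]21`. The pentafluorophenyl member differs in its alkyne alone, `CC#Cc1c(F)c(F)c(F)c(F)c1F`.

In the cyclic partner, N3 carries the formal positive charge and a double bond to C5, and N8 carries the formal negative charge and sits between N3 and the carbonyl carbon. Two bonds form: C5-C9 joins the methylene carbon to the alkyne carbon bearing the aromatic ring, and N8-C1 joins the nitrogen to the alkyne carbon bearing the methyl group. C5-N3 drops to a single bond, the triple bond C9-C1 becomes a double bond, and the formal charges are gone in the product.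

The varied group sits directly on C9, an atom that gains a bond. The 3-fluorophenyl ring has one fluorine, two bonds away from the ring carbon attached to C9. The pentafluorophenyl ring has fluorine on all five free ring carbons, including both neighbours of that carbon.

How high is the barrier in each member? For the energies, unless the sentence names something else, read every energy as electronic energy at ωB97M-V/def2-TZVP on geometries from B3LYP-D3(BJ)/def2-SVP in the gas phase and every barrier as measured from the complex of the two partners. In the calculation, going from the pentafluorophenyl member to the 3-fluorophenyl member raises the barrier in electronic energy above the complex of the two partners at ωB97M-V/def2-TZVP//B3LYP-D3(BJ)/def2-SVP in the gas phase by 1.9 kcal/mol, from 17.5 kcal/mol to 19.4 kcal/mol.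

Now the transition states. By bond order is meant the Wiberg bond order in the IAO basis, at B3LYP-D3(BJ)/def2-SVP. For their place on the path, the transition state is early in both members.

The varied group stands on C9. The next bond to ask about is C5-C9, then N8-C1 at the neighbouring alkyne carbon, and then how evenly the two change. On these counts, the two members are about the same in the mean share of their change in bond order that the two forming bonds have made, the share of its change in bond order that C5-C9 has made, the share of its change in bond order that N8-C1 has made and the synchronicity, all at the transition state.

Where does each step end? Both products hold the group on C9, with C9-C1 as a double bond in the ring closed by C5-C9 and N8-C1. For the end of the step, the reaction energy in electronic energy between the minima at the two ends of the path at ωB97M-V/def2-TZVP//B3LYP-D3(BJ)/def2-SVP in the gas phase for the 3-fluorophenyl member, -49.1 kcal/mol, is higher than that for the pentafluorophenyl member, -50.7 kcal/mol.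

A second pair of barriers completes the answer. The pentafluorophenyl member has a 16.2 kcal/mol barrier in electronic energy above the complex of the two partners at B3LYP-D3(BJ)/def2-SVP in the gas phase for the pentafluorophenyl member. The 3-fluorophenyl member has a 17.4 kcal/mol barrier in electronic energy above the complex of the two partners at B3LYP-D3(BJ)/def2-SVP in the gas phase for the 3-fluorophenyl member.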